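Student: When this methoxymethyl azirine opens to the vinyl imidate, which bonds have to change, and how high is the hill?

Begin with the drawing. The reactant `C[O:5][CH2:7][CH:9]1N=[C:8]1C` holds a three-membered ring made of C9, a nitrogen atom and C8. The nitrogen is doubly bonded to C8, and C8 also carries a methyl group. C9 bears one hydrogen and the methylene carbon C7. C7 in turn is bonded to O5, the oxygen of a methoxy group. In the product `C[O:5]/[C:8](C)=N\[CH:9]=[CH2:7]` there is no ring. O5 sits on C8, the nitrogen keeps its double bond to C8 and its single bond to C9, and C9 and C7 make up a vinyl group.

Setting the two drawings side by side gives the list of changes. C8-C9 breaks, which opens the ring. C7-O5 breaks, which takes the methoxy group off the methylene carbon. C8-O5 forms, which puts it on the imine carbon. C9-C7 rises to a double bond. The four reacting atoms O5, C7, C9 and C8 make a ring of four atoms at the transition state.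

What would one expect from the structures alone? A forecaster who saw no number reasoned that the methyl group on C8 would stabilise positive charge building there as the ring bond lengthens. It reasoned that the nitrogen lone pair could feed the same carbon. To the forecaster the methylene C7 had no such help, so it expected the ether bond to be harder to stretch than the ring bond. The forecaster therefore expected C8-C9 to be the further along of the two breaking bonds, and it expected C7-O5 to be the less stretched. On the barrier, the forecaster thought that a four-centre shift should be costly, and that release of the small ring and support at C8 would temper the cost.

Now the picture at the saddle point. For the ring bond the calculation gives C8-C9 at 1.77 Å at the transition state. On that length: the forecast of 2.05 Å for C8-C9 is 0.28 Å longer than the calculated value. The two carbon-oxygen contacts come next: C8-O5 at the transition state, 2.00 Å, is shorter than C7-O5, 2.14 Å. On the ether bond: the blind forecast of 1.95 Å for C7-O5 at the transition state is 0.19 Å shorter than the calculated value.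

Lengths of unlike bonds are awkward to set against one another, and bond orders help here. A word on terms: by bond order is meant the Wiberg bond order in the IAO basis, by charge the IAO charge, at B3LYP-D3(BJ)/def2-SVP on the data set's geometries. On how far each breaking bond has come: C8-C9 has made 51% of its change in bond order at the transition state, and C7-O5 has made 68% of its change in bond order. For the new bond, C8-O5 has made 37% of its change in bond order. On the two breaking bonds: the blind forecast that C8-C9 would be further along than C7-O5 at the transition state does not hold: at the transition state, C8-C9 is less advanced than C7-O5. On the two bonds to oxygen: at the transition state, C8-O5 is less advanced than C7-O5. What does the oxygen carry while it sits between its two carbons? The calculation gives -0.52 e on O5 at the transition state, beside 0.34 e on C8. The bond that becomes the vinyl double bond shows a C9-C7 bond order of 1.50. As for where the saddle point lies between the two sides, the three forming and breaking bonds have made 52% of their change in bond order on average, and the saddle point is central.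

Only now the energies, and a convention comes with them: energies are given in electronic energy at B3LYP-D3/TZVP in the gas phase, unless something else is named, and a barrier is counted from the reactant as the data set optimised it on its own. The saddle point and the energies, at B3LYP-D3/TZVP, come from the RGD1 data set, which assigned the saddle point to this reaction with a trained classifier and reports no path followed from it at a DFT level; ours, on the data set's geometries, are the bond orders and charges, at B3LYP-D3(BJ)/def2-SVP. The data set lists this step in the opposite direction: the side told here as the reactant is the one that it lists as the product, and the barrier told here is counted from the data set's own energies of the saddle point and of that side.

For the climb the calculation gives a 66.5 kcal/mol barrier in electronic energy at B3LYP-D3/TZVP in the gas phase (above the reactant as the data set optimised it on its own). On that height: the blind forecast of 40.0 kcal/mol for the barrier in electronic energy at B3LYP-D3/TZVP in the gas phase (above the reactant as the data set optimised it on its own) lies 26.5 kcal/mol under the calculated value. Comparing the two sides, the calculation gives a reaction energy in electronic energy at B3LYP-D3/TZVP in the gas phase (between the molecules of the two sides, each as the data set optimised it on its own) that comes to -28.8 kcal/mol. For the way back it gives a reverse barrier in electronic energy at B3LYP-D3/TZVP in the gas phase (above the product as the data set optimised it on its own) that comes to 95.3 kcal/mol.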